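Bonds to make and break, labels as in `O=C(C[C:3](CC(=O)C(F)(F)F)=[O+:7][O-:8])C(F)(F)F.CC[OH:6]>>CC[O:6][C:3](CC(=O)C(F)(F)F)(CC(=O)C(F)(F)F)[O:7][OH:8]`: C3-O6 forms, O8-H6 forms, O6-H6 breaks.

As drawn, from left to right, this step is an addition of the O-H bond of a single water or alcohol molecule across a carbonyl oxide, computed in the gas phase.

Two molecules stand on the left. In the first, the carbonyl oxide, C3 is double-bonded to O7, and O7 is bonded to the terminal O8. As drawn, O7 carries a formal plus charge and O8 a formal minus charge. C3 also bears two identical arms, each a methylene carbon joined to a ketone carbonyl that carries a trifluoromethyl group. The second molecule is ethanol, with the ethyl group on O6.

One molecule stands on the right, and it carries no formal charges. The three atoms C3, O7 and O8 form a chain, and its two ends are the atoms that take up the pieces of the alcohol: C3 receives O6, which makes an ethoxy group on C3, and O8 receives H6, which makes a hydroperoxide end. C3-O7 drops to a single bond. C3 now has four single bonds and no double bond, and it is the one carbon where the two arms, the ethoxy group and the hydroperoxide chain all meet.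

Everything here is at B3LYP-D3(BJ)/def2-SVP in the gas phase, the geometries and harmonic frequencies too; for both reaction energies the reactant side's energy is taken off the product side's: a difference between the separate, relaxed molecules of the two sides; throughout this class two molecules become one.

The electronic reaction energy of this step, -47.6 kcal/mol, becomes -43.9 kcal/mol with zero-point energy: the correction amounts to +3.7 kcal/mol.

Joining two molecules into one turns part of their free motion into vibrations; each vibration holds zero-point energy even at absolute zero, and the product side carries more of that energy: the surplus is the correction.

Leaving the class aside and counting all 30,156 computed steps in which two molecules become one, none larger than 28 non-hydrogen atoms, the corrections have their median at +4.5 kcal/mol; +3.4 kcal/mol to +5.6 kcal/mol holds four in five; for a step whose class is not counted, that gives the rule by the count of molecules: electronic reaction energy plus 4.5 kcal/mol, margin 1.1 kcal/mol. That count is mostly of cycloadditions, though, and a whole class of any kind can lie outside its margin.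

+3.7 kcal/mol is the median correction of 124 counted steps of this one class; four in five of them lie from +2.9 kcal/mol to +4.7 kcal/mol; the step told here stands inside that range.

The class's own rule puts the reaction energy with zero-point energy of a further step of the class at its electronic reaction energy plus 3.7 kcal/mol, margin 1.0 kcal/mol, that range's farthest reach from its median, which covers at least four in five of the counted steps; the two margins come from how far the corrections scatter; the error of the level itself is in neither.

Here the rule by the count of molecules yields -43.1 kcal/mol and the calculation -43.9 kcal/mol: a gap of 0.8 kcal/mol, inside that rule's margin of 1.1 kcal/mol.

With the class's median, -47.6 kcal/mol plus 3.7 kcal/mol, the estimate for this step, -43.9 kcal/mol, meets the computed value to the tenth; of the two the class's rule lands nearer.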